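Which bonds change between which atoms in `Brc1ccc([C:4]([CH:8]=[C:9]=[O:6])=[O:5])cc1.C1C[C:1](=[O:2])C1>>Brc1ccc([C:4]2=[CH:8][C:9](=[O:6])[O:2][C:1]3(CCC3)[O:5]2)cc1`, and how high is the barrier of this step?

The step drawn here, read from left to right, is a [4+2] cycloaddition of an alpha-oxoketene with a carbonyl compound to a 1,3-dioxin-4-one.

Two bonds have to be made, O5-C1 and C9-O2, and no bond has to be broken outright. Three drawn double bonds each drop to a single bond: O5-C4, C8-C9 and C1-O2. C4-C8 rises to a double bond. The first molecule, `[O:6]=[C:9]=[CH:8][C:4](=[O:5])c1ccc(Br)cc1`, holds a chain of four reacting atoms: O5 is the carbonyl oxygen on C4, C4 is joined to C8, and C8 is joined to the ketene carbon C9, which ends in O6. C4 also carries a para-bromophenyl group, and C8 carries one hydrogen and no other substituent. The second molecule, `[O:2]=[C:1]1CCC1`, is cyclobutanone: C1 is its carbonyl carbon and O2 its carbonyl oxygen. C1 carries no hydrogen, is flanked by two methylene groups and belongs to a four-membered carbocycle. The labels fix the orientation: the ketone oxygen O2 goes to the ketene carbon C9, and the oxygen O5 goes to the ketone carbon C1. The product, `[O:6]=[C:9]1[CH:8]=[C:4](c2ccc(Br)cc2)[O:5][C:1]2(CCC2)[O:2]1`, has a new six-membered ring of O5, C4, C8, C9, O2 and C1. C1 now bears the two ring oxygens and stays in the four-membered carbocycle, so it is a spiro centre. C9 bears O2 beside its carbonyl oxygen O6, and C4 bears the aryl group and the ring oxygen O5.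

On geometries from B3LYP-D3(BJ)/def2-SVP throughout: electronic energies in the gas phase, with barriers from the complex of the two partners. Counted from the separated molecules this step's barrier at B3LYP-D3(BJ)/def2-SVP is negative, -3.0 kcal/mol: the two first bind to a complex 9.3 kcal/mol below them, and the saddle point still lies below where they started; so the barriers here count from that complex. The depth of the complex is no sharp number here: in a double-zeta basis close partners borrow each other's basis functions, and that lowers both the complex and the transition state by a few kcal/mol against the separated molecules. At B3LYP-D3(BJ)/def2-SVP this step's barrier is 6.3 kcal/mol, at B3LYP-D3(BJ)/def2-TZVP 8.5 kcal/mol: a move by +2.2 kcal/mol. The class's own record, 248 steps computed alike: a median move of +1.7 kcal/mol, eight of ten from +0.8 kcal/mol to +2.4 kcal/mol: this step lies inside that span. The barrier at B3LYP-D3(BJ)/def2-SVP with the class's median added came within 0.9 kcal/mol of the barrier at B3LYP-D3(BJ)/def2-TZVP in eight of ten or more of these steps: allow for as much on a next step of the class. For this step too the sum came within the allowance: 8.0 kcal/mol, 0.5 kcal/mol from its barrier at B3LYP-D3(BJ)/def2-TZVP; without the median added the miss is 2.2 kcal/mol; this step is one of the 248 steps counted.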